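`CO[CH2:3][CH2:6][CH2:9][OH:1]`

Three bonds have to break in this fragmentation, C3-H3, C6-C9 and O1-H1, and one new bond, H3-H1, forms. In the same step C3-C6 rises to a double bond and C9-O1 rises to a double bond. The reactant `COCCCO` is an open chain that carries a methoxy group at one end and a hydroxyl group at the other; its labelled form is `CO[CH2:3][CH2:6][CH2:9][OH:1]`. It comes apart into three molecules: the vinyl ether `[CH2:6]=[CH:3]OC`, formaldehyde `[CH2:9]=[O:1]` and dihydrogen `[H][H]`. H3 leaves the carbon next to the ether oxygen. H1 leaves the hydroxyl oxygen. At the saddle point the reacting atoms form a ring of six atoms, made up of C3, H3, H1, O1, C9 and C6. The saddle point and the minima on both sides of it were optimised at B3LYP-D3(BJ)/def2-SVP in the gas phase, and every other level treated below is a single point on those structures.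

Two questions are open for this case. How high is the barrier at the level of the geometries, and what do the two other levels give for it? What does the reaction cost between its two end points at each level?

A convention comes before the values: energies are given in electronic energy at B3LYP-D3(BJ)/def2-SVP in the gas phase, unless something else is named, and a barrier is counted from the minimum at the reactant end of the path. For the barrier, with the saddle point and the minima on both sides kept as optimised at B3LYP-D3(BJ)/def2-SVP, the barrier in electronic energy above the minimum at the reactant end of the path in the gas phase comes to 77.5 kcal/mol at B3LYP-D3(BJ)/def2-SVP, 87.1 kcal/mol at M06-2X/def2-TZVP and 86.5 kcal/mol at ωB97M-V/def2-TZVP.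

The reaction energies are taken in the same order of levels. The level of the geometries yields a 48.5 kcal/mol reaction energy in electronic energy between the minima at the two ends of the path at B3LYP-D3(BJ)/def2-SVP in the gas phase. The next level in the series returns a 52.2 kcal/mol reaction energy in electronic energy between the minima at the two ends of the path at M06-2X/def2-TZVP//B3LYP-D3(BJ)/def2-SVP in the gas phase. With the third level the result is a 51.2 kcal/mol reaction energy in electronic energy between the minima at the two ends of the path at ωB97M-V/def2-TZVP//B3LYP-D3(BJ)/def2-SVP in the gas phase.

What remains is the distance of each single-point barrier from the value at the level of the geometries, and what is shown concerns these levels and this one saddle point alone. For the first of the two, in electronic energy in the gas phase, the change from B3LYP-D3(BJ)/def2-SVP to M06-2X/def2-TZVP//B3LYP-D3(BJ)/def2-SVP raises the barrier, counted from the minimum at the reactant end of the path, by 9.6 kcal/mol. For the second of the two, in electronic energy in the gas phase, the change from B3LYP-D3(BJ)/def2-SVP to ωB97M-V/def2-TZVP//B3LYP-D3(BJ)/def2-SVP raises the barrier, counted from the minimum at the reactant end of the path, by 9.0 kcal/mol.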